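I start with what the forecaster could see, and what not. It had the structures, the bonds that change, the level and the medium. Every number of the calculation stayed hidden from it. I write the step down as drawn: `N#Cc1cccc([C:9]#[N+:1][O-:3])c1.C[C:4]#[C:6]C(F)(F)F>>C[c:4]1[c:9](-c2cccc(C#N)c2)[n:1][o:3][c:6]1C(F)(F)F`. The step drawn here, read from left to right, is a 1,3-dipolar cycloaddition of a nitrile oxide to an alkyne. Partner A is `N#Cc1cccc([C:9]#[N+:1][O-:3])c1`, which bears N1, O3 and C9, and partner B is `C[C:4]#[C:6]C(F)(F)F`, which bears C4 and C6.

I read the atoms off one at a time. C9 carries an aryl ring, and that ring carries a cyano group in the meta position. N1 stands between C9 and O3. C4 carries a methyl group. C6 carries a trifluoromethyl group. Two bonds form, C9-C4 and O3-C6. The product holds a new ring of five atoms, and the aryl, methyl and trifluoromethyl groups all sit on it. That much is plain from the drawing, and I commit to it.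

Now I follow the forecaster. The forecaster reasoned that the trifluoromethyl group would strongly activate the alkyne. It reasoned that the internal alkyne would pay a cost against that. It concluded that the barrier would come from the balance of those two effects. Then came the lengths. The forecaster mistook C9 for the more nucleophilic end toward this alkyne, though in a nitrile oxide the nucleophilic end is the oxygen, O3. It reasoned that C4 would carry the larger lobe of the alkyne's empty orbital. It argued that C9-C4 should therefore be the shorter forming bond and that O3-C6 should stay longer. It concluded that both forming bonds would still be long beside the product bonds, so the transition state should be early.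

I take the geometry now, one bond at a time. The optimised saddle point has C9-C4 at 2.26 Å at the transition state. The forecast of 2.20 Å for C9-C4 came out 0.06 Å too short, which counts as a hit. At the oxygen end, the same structure has O3-C6 at 2.23 Å. The forecast of 2.40 Å for O3-C6 came out 0.17 Å too long. For scale I set down C9-C4 at 1.45 Å at the product end of the path and O3-C6 at 1.34 Å.

Next comes the energy. The setting, unless another is named: electronic energy with zero-point energy, ωB97M-V/def2-TZVP//B3LYP-D3(BJ)/def2-SVP, the gas phase, with a barrier measured from the separated molecules. Each molecule has to pay to take on its saddle-point shape, so I begin with that bill. The electronic distortion energy of partner A at B3LYP-D3(BJ)/def2-SVP in the gas phase, 17.7 kcal/mol, is larger than that of partner B, 8.8 kcal/mol. Against that bill I set an electronic interaction energy of -14.1 kcal/mol between the two distorted partners at the transition state at B3LYP-D3(BJ)/def2-SVP in the gas phase. Now I want the height of the climb, and I check it across several methods. One set of structures, the saddle point and the minima on both sides as optimised at B3LYP-D3(BJ)/def2-SVP, gives a barrier in electronic energy with zero-point energy above the separated molecules in the gas phase of 13.0 kcal/mol at B3LYP-D3(BJ)/def2-SVP, 11.0 kcal/mol at B3LYP-D3(BJ)/6-31G(d), 15.7 kcal/mol at M06-2X/6-31G(d), 15.4 kcal/mol at PBE0-D3(BJ)/def2-TZVP and 16.3 kcal/mol at ωB97M-V/def2-TZVP. The blind forecast of 12.0 kcal/mol for the barrier in electronic energy with zero-point energy above the separated molecules at ωB97M-V/def2-TZVP//B3LYP-D3(BJ)/def2-SVP in the gas phase came out 4.3 kcal/mol too low. Beyond the barrier lies the product, and there I note a reaction energy of -77.9 kcal/mol at ωB97M-V/def2-TZVP//B3LYP-D3(BJ)/def2-SVP in the gas phase, in electronic energy with zero-point energy, between the separate, relaxed molecules of the two sides.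

One question remains, the bonding at the saddle point. The bond orders are of Wiberg's kind, in the IAO basis, at B3LYP-D3(BJ)/def2-SVP. The two new bonds show a bond order of 0.25 for C9-C4 at the transition state and a bond order of 0.21 for O3-C6. The old bonds of the two molecules show a bond order of 1.43 for N1-O3, a bond order of 2.09 for C9-N1 and a bond order of 2.51 for C4-C6. I turn the new bonds into progress along the path. C9-C4 has covered 21% of the way to its product bond order, and O3-C6 has covered 19% of the way to its product bond order. On average the two forming bonds stand at 20% of their change in bond order. As for where this structure stands on the path, the blind forecast that the transition state would be early holds: this is an early transition state.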